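`N#C[C:1]1=[CH:7][CH:3]=[CH:8]C1.N#C[C:4]#[CH:5]>>N#C[C@:1]12C[C@H:8]([CH:3]=[CH:7]1)[CH:5]=[C:4]2C#N`

`C[C:1]1=[CH:7][CH:3]=[CH:8]C1.N#C[C:4]#[CH:5]>>C[C@:1]12C[C@H:8]([CH:3]=[CH:7]1)[CH:5]=[C:4]2C#N`

The two reactions drawn here belong to one class: read from left to right, each is a Diels-Alder reaction with an alkyne as the dienophile.

One group on C1 is all that separates the two structures: the cyano member carries a cyano group there, the methyl member a methyl group. In each member, C1 belongs to a substituted cyclopentadiene, a five-membered ring with double bonds between C1 and C7 and between C3 and C8, a single bond C7-C3, and an unlabelled methylene carbon that joins C8 back to C1. The partner in both reactions is cyanoacetylene, an alkyne with a cyano group on C4 and a hydrogen on C5. Two bonds form, C1-C4 and C8-C5, and no bond breaks. C1-C7 and C3-C8 each drop to a single bond, C7-C3 rises to a double bond, and the triple bond C4-C5 drops to a double bond. The changed group stands directly on C1, an atom that gains a bond. Each product is a bicyclic norbornadiene: the methylene carbon bridges C1 and C8, and the two double bonds lie between C7 and C3 and between C4 and C5. C1 and C8 are the bridgeheads, with the changed group on C1 and a hydrogen on C8, and the cyano group on C4 stands next to C1.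

All barriers here come from one level, B3LYP-D3(BJ)/def2-SVP, in the gas phase; two barriers that lie 1.0 kcal/mol or less apart count as too close to call; either member's barrier starts from the separated molecules; no structure is optimised anew for the other kind of energy: geometries and harmonic frequencies are those of B3LYP-D3(BJ)/def2-SVP; to get the zero-point-corrected energy, the harmonic vibrations' zero-point energy is added to the electronic energy. For the cyano member the barrier in electronic energy is 13.5 kcal/mol, for the methyl member it is 7.1 kcal/mol: the methyl member has the lower one, by 6.4 kcal/mol. In the zero-point-corrected energy the barrier is 14.6 kcal/mol for the cyano member and 8.5 kcal/mol for the methyl member; between the two lies a gap of 6.1 kcal/mol, the methyl member being the lower. Between electronic energy and the zero-point-corrected energy the two barriers move by +1.1 kcal/mol (the cyano member) and +1.4 kcal/mol (the methyl member); taken as the methyl member's barrier less the cyano member's, the gap is -6.4 kcal/mol in electronic energy and -6.1 kcal/mol in the zero-point-corrected energy, a move of 0.3 kcal/mol. With 67 pairs of 89 reactions of this class counted, the sizes of the moves have these medians: 1.1 kcal/mol for a barrier, 0.1 kcal/mol for a gap; for eight of ten gaps the move is 0.3 kcal/mol or less; of the 44 pairs whose gap is called in electronic energy, the order is kept in the zero-point-corrected energy by 44, turned round by none and too close to call for none; this pair is one of those counted. For a further pair of this class, the gap in the zero-point-corrected energy is estimated as the gap in electronic energy, plus or minus 0.3 kcal/mol in eight cases of ten; a barrier by itself moves by 1.1 kcal/mol in the median, at least twice as far as a gap (0.1 kcal/mol); what is counted is how the change of the kind of energy carries through a pair, not the error of the harmonic treatment. Worked on this pair: a move of 0.3 kcal/mol, within the 0.3 kcal/mol that eight of ten keep; and the order stands: the lower barrier is the methyl member's in electronic energy and in the zero-point-corrected energy.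

How often such an estimate holds was counted on some computed cases of the class; for further cases it may hold less often.

Outside that comparison, on the same geometries, the more reliable ωB97M-V/def2-TZVP gives electronic barriers of 20.4 kcal/mol for the cyano member and 15.7 kcal/mol for the methyl member.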